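Which bonds does this step make, and where does the step stand among the steps of its class? On the left stands `C/[N+:6]([O-:1])=[CH:9]/C1CC1`: N6 bears a methyl group and a formal positive charge and is bonded to O1, which bears a formal negative charge, and C9, double-bonded to N6, bears one hydrogen and a cyclopropyl group. Its partner is `C[C:8]1=[CH:7]C1`, a three-membered carbon ring with the double bond C7-C8: C8 bears a methyl group, C7 bears one hydrogen, and a methylene group closes the ring. On the right stands one neutral bicyclic molecule, `C[N:6]1[O:1][C@@:8]2(C)C[C@H:7]2[C@H:9]1C1CC1`. The step drawn here, read from left to right, is a 1,3-dipolar cycloaddition of a nitrone to an alkene. The group on the reacting carbon of the ring sits under the dipole's middle atom, and the ring that holds the reacting double bond points away from that atom. Read across the arrow, C9-C7 is a new bond and O1-C8 is a new bond. C9-N6 drops to a single bond, and C7-C8 drops to a single bond. The product holds a ring of five atoms, with nitrogen and oxygen adjacent, which shares one edge with a ring of three carbons. In it the cyclopropyl group stands on C9, between N6 and C7, and the methyl group stands on C8, between O1 and C7. The product is drawn with a defined configuration at C7, C8 and C9. Both levels are run on one set of geometries, from B3LYP-D3(BJ)/def2-SVP; reaction energies are differences between the separate, relaxed molecules of the two sides; all energies are electronic energies in the gas phase. For this step the calculation gives a reaction energy of -45.5 kcal/mol at B3LYP/def2-SVP and of -53.0 kcal/mol at B3LYP-D3(BJ)/def2-SVP: the reaction energy shifts by -7.5 kcal/mol. Among the 482 steps counted for this class, the median shift is -7.4 kcal/mol, with eight of ten between -9.0 kcal/mol and -6.1 kcal/mol; this step, not one of those counted, lies inside that span. As to a further step of the class, the class's rule gives its reaction energy at B3LYP-D3(BJ)/def2-SVP as the one at B3LYP/def2-SVP less 7.4 kcal/mol, allowing 1.6 kcal/mol (how far the span above reaches from its median); it is the shift's spread that the margin measures: how near either level comes to the true value is another matter. For this step the rule yields -45.5 kcal/mol less 7.4 kcal/mol, that is -52.9 kcal/mol; the value computed at B3LYP-D3(BJ)/def2-SVP is -53.0 kcal/mol; 0.1 kcal/mol apart, inside the margin.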